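As drawn, the reaction `CC1(C)C[C:6](C)(O)[C:5]1(O)[OH:3]>>CC(C)(C[CH:6](C)O)[C:5](O)=[O:3]` has its two reacting carbons side by side in a ring, and each carries oxygen: C5 bears two hydroxyl groups, one of them O3-H3, and C6 bears one hydroxyl group and one methyl group. A class means here the same pattern of bonds that form, break or change their order, between the same elements; its members are steps of two public data sets, computed anew.

The reactant is a cyclobutane, a ring of four carbon atoms. It is a geminal diol at C5. In the ring, C5 has C6 as one neighbour and a quaternary carbon with two methyl groups as the other, and a methylene group links that quaternary carbon to C6. Neither C5 nor C6 carries a hydrogen atom in the reactant. The one hydrogen that takes part, H3, starts on O3.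

In this step H3 passes from O3 to C6: the O3-H3 bond breaks and the C6-H3 bond forms. The ring bond C6-C5 breaks in the same step, and C5-O3 rises to a double bond. At the saddle point the reacting atoms C6, C5, O3 and H3 form a ring of four atoms. The second hydroxyl group on C5 stays on that carbon, and the hydroxyl and methyl groups stay on C6.

The product is an open chain. C5 is now the carbon of a carboxylic acid group, attached to the quaternary carbon with its two methyl groups. C6 is now a secondary alcohol carbon bearing the former H3, tied through the methylene group to that same quaternary carbon.

Electronic energies in the gas phase, barriers from the minimum at the reactant end of the path; both levels on geometries from B3LYP-D3(BJ)/def2-SVP. From M06-2X/def2-TZVP to ωB97M-V/def2-TZVP this step's barrier goes from 65.8 kcal/mol to 65.3 kcal/mol: by -0.5 kcal/mol. Over 194 steps of the class, computed alike, that change has a median of -0.3 kcal/mol; its middle eight tenths run from -1.2 kcal/mol to 0.0 kcal/mol: this step lies inside that span. A small median move, -0.3 kcal/mol: what counts on a next step of this class computed alike is the allowance, 0.9 kcal/mol around the barrier at M06-2X/def2-TZVP with the median added: it held in eight of ten or more of these steps. For this step the sum is 65.5 kcal/mol and the barrier at ωB97M-V/def2-TZVP 65.3 kcal/mol: 0.2 kcal/mol apart, within the allowance; without the median added the miss is 0.5 kcal/mol; this step is itself among the 194 steps counted.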